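The furan `CO[c:6]1[cH:9][cH:2][cH:4]o1` carries a methoxy group on C6, one of the two carbons next to the ring oxygen; the other, C4, bears only hydrogen. The aldehyde `[O:5]=[CH:3]C1CC1` has a cyclopropyl ring on its carbonyl carbon C3, which is double-bonded to O5.

Which bonds must change to reach `CO[C@@:6]12[CH:9]=[CH:2][C@@H:4]([O:5][C@H:3]1C1CC1)O2`? C6-C3 forms and C4-O5 forms. C9-C2 rises to a double bond, while C6-C9, C2-C4 and C3-O5 each drop to a single bond. The reacting atoms form a ring of six atoms at the transition state, in the endo arrangement, and the former ring oxygen ends up as a bridge of one atom between C6 and C4.

How hard would such a step look from the structures alone? The forecaster reasoned that a furan should be a reluctant diene, since it would have to give up the stabilisation of its ring. It thought that a simple aldehyde would be a weak partner for it. The methoxy group was expected to offset part of this handicap, and the gas phase was expected to give a polar transition state no extra help. For the reaction energy, the forecaster argued that the two new single bonds should pay for the lost double bonds. It thought that the cost of the bicyclic frame and of the opened furan system would consume much of that gain, so a mildly downhill step was expected.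

An energy needs a convention: barriers are counted from the separated molecules; unless something else is named they are given in electronic energy, in the gas phase, at ωB97M-V/def2-TZVP//B3LYP-D3(BJ)/def2-SVP.

What is the climb from the free partners? The calculation gives a 28.4 kcal/mol barrier in electronic energy above the separated molecules at ωB97M-V/def2-TZVP//B3LYP-D3(BJ)/def2-SVP in the gas phase. On the height of this saddle point, the blind forecast of 25.0 kcal/mol for the barrier in electronic energy above the separated molecules at ωB97M-V/def2-TZVP//B3LYP-D3(BJ)/def2-SVP in the gas phase was 3.4 kcal/mol too low.

Where does the product lie? The two sides are separated by a 1.5 kcal/mol reaction energy in electronic energy between the separate, relaxed molecules of the two sides at ωB97M-V/def2-TZVP//B3LYP-D3(BJ)/def2-SVP in the gas phase. The blind forecast of -7.0 kcal/mol for the reaction energy in electronic energy between the separate, relaxed molecules of the two sides at ωB97M-V/def2-TZVP//B3LYP-D3(BJ)/def2-SVP in the gas phase was 8.5 kcal/mol too low.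

What if the count starts at the complex that furan and aldehyde form? The same saddle point then stands for a 31.0 kcal/mol barrier in electronic energy above the complex of the two partners at ωB97M-V/def2-TZVP//B3LYP-D3(BJ)/def2-SVP in the gas phase.

How far apart are the two zeros at the level of the geometry itself? There, counted from the complex of the two partners the barrier in electronic energy at B3LYP-D3(BJ)/def2-SVP in the gas phase is 4.6 kcal/mol higher than counted from the separated molecules. One caution: in a basis of this size each partner borrows the other's basis functions once the two are close, which lowers the complex and the transition state by a few kcal/mol against the separated molecules (basis-set superposition).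

What do other levels make of the same geometries? Side by side, on the geometries optimised at B3LYP-D3(BJ)/def2-SVP, the saddle point's and those of the minima on both sides, the barrier in electronic energy above the separated molecules in the gas phase comes to 26.8 kcal/mol at B3LYP-D3(BJ)/def2-SVP, 26.5 kcal/mol at M06-2X/6-31G(d), 23.4 kcal/mol at PBE0-D3(BJ)/def2-SVP, 25.9 kcal/mol at PBE0-D3(BJ)/def2-TZVP and 28.4 kcal/mol at ωB97M-V/def2-TZVP.

Set against the geometry's own level, in electronic energy in the gas phase, the change from B3LYP-D3(BJ)/def2-SVP to M06-2X/6-31G(d)//B3LYP-D3(BJ)/def2-SVP moves the barrier, counted from the separated molecules, by 0.3 kcal/mol, which counts as about the same. With the next functional, in electronic energy in the gas phase, the change from B3LYP-D3(BJ)/def2-SVP to PBE0-D3(BJ)/def2-SVP//B3LYP-D3(BJ)/def2-SVP lowers the barrier, counted from the separated molecules, by 3.4 kcal/mol. Finally, in electronic energy in the gas phase, the change from B3LYP-D3(BJ)/def2-SVP to PBE0-D3(BJ)/def2-TZVP//B3LYP-D3(BJ)/def2-SVP moves the barrier, counted from the separated molecules, by 0.9 kcal/mol, which counts as about the same.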